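`[H]/[N:3]=[C:9](\C)N(N)[CH2:2][CH2:5][OH:6]`

At the saddle point the reacting atoms form a ring of six: C9, N3, H6, O6, C5 and C2. The ring can be traced in the labelled reactant `[H]/[N:3]=[C:9](\C)N(N)[CH2:2][CH2:5][OH:6]`. The imine nitrogen N3 is doubly bonded to C9, which carries a methyl group and the amino-substituted nitrogen. That nitrogen bears the methylene C2, C2 is joined to C5, and C5 holds the hydroxyl oxygen O6 with its hydrogen H6.

Four bonds change as drawn. N3-H6 forms while O6-H6 breaks, so the hydroxyl hydrogen passes to the imine nitrogen. C2-C5 breaks and C2-C9 forms. C2 and C9 are both attached to the same nitrogen, so a three-membered ring closes. C5-O6 rises to a double bond, and C9-N3 drops to a single bond. The products are the aminated aziridine `CC1(N)CN1N` and formaldehyde `C=O`.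

How high is the barrier of such a step, and how much does the number move when the level of theory changes? For what comes next, the level is B3LYP-D3(BJ)/def2-SVP in the gas phase and the energies are given in electronic energy, unless something else is named; a barrier is counted from the minimum at the reactant end of the path. The saddle point and the minima on both sides were optimised at that level, and every other level is a single point on those geometries.

The calculation gives a 69.5 kcal/mol barrier in electronic energy above the minimum at the reactant end of the path at B3LYP-D3(BJ)/def2-SVP in the gas phase. The products lie at a reaction energy in electronic energy between the minima at the two ends of the path at B3LYP-D3(BJ)/def2-SVP in the gas phase that comes to 35.4 kcal/mol.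

What does the dispersion term contribute? With the term left out, the calculation gives a 69.7 kcal/mol barrier in electronic energy above the minimum at the reactant end of the path at B3LYP/def2-SVP//B3LYP-D3(BJ)/def2-SVP in the gas phase. In the calculation, at B3LYP-D3(BJ)/def2-SVP, in electronic energy, the D3(BJ) dispersion term moves the barrier, counted from the minimum at the reactant end of the path, by 0.2 kcal/mol, which counts as about the same. The accompanying result is a reaction energy in electronic energy between the minima at the two ends of the path at B3LYP/def2-SVP//B3LYP-D3(BJ)/def2-SVP in the gas phase that comes to 33.1 kcal/mol.

Next come the two levels with the triple-zeta basis set. For one of them the calculation gives a 73.1 kcal/mol barrier in electronic energy above the minimum at the reactant end of the path at M06-2X/def2-TZVP//B3LYP-D3(BJ)/def2-SVP in the gas phase. According to the calculation, going from B3LYP-D3(BJ)/def2-SVP to M06-2X/def2-TZVP//B3LYP-D3(BJ)/def2-SVP, in electronic energy in the gas phase, raises the barrier, counted from the minimum at the reactant end of the path, by 3.5 kcal/mol. Beside it stands a reaction energy in electronic energy between the minima at the two ends of the path at M06-2X/def2-TZVP//B3LYP-D3(BJ)/def2-SVP in the gas phase that comes to 34.7 kcal/mol.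

For the other, the calculation gives a 72.7 kcal/mol barrier in electronic energy above the minimum at the reactant end of the path at ωB97M-V/def2-TZVP//B3LYP-D3(BJ)/def2-SVP in the gas phase, along with a reaction energy in electronic energy between the minima at the two ends of the path at ωB97M-V/def2-TZVP//B3LYP-D3(BJ)/def2-SVP in the gas phase that comes to 33.7 kcal/mol. According to the calculation, going from B3LYP-D3(BJ)/def2-SVP to ωB97M-V/def2-TZVP//B3LYP-D3(BJ)/def2-SVP, in electronic energy in the gas phase, raises the barrier, counted from the minimum at the reactant end of the path, by 3.2 kcal/mol.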